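In `COc1ccc([C:9]#[N+:7][S-:8])cc1.C[C:4]1=[CH:1]C1>>COc1ccc([C:9]2=[N:7][S:8][C@@:4]3(C)C[C@@H:1]23)cc1`, the left-hand structures show a benzene ring on C9, with a methoxy group para to C9 on that ring. C9 is joined to N7 by a triple bond, and N7 is joined to S8. N7 carries a formal positive charge and S8 a formal negative charge. The partner is a cyclopropene: C1-C4 is the double bond of its three-membered ring, C4 bears a methyl group, C1 bears one hydrogen, and the third ring atom is an unlabelled methylene carbon.

As drawn, from left to right, this step is a 1,3-dipolar cycloaddition of a nitrile sulfide to an alkene.

Which atoms become joined? C9-C1 forms, and S8-C4 forms. The chain ends C9 and S8 each gain a partner from the alkene, and C9, N7, S8, C4 and C1 make up a five-membered ring in the product.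

What becomes of the multiple bonds? C1-C4 drops to a single bond and remains in the three-membered ring, which now shares that edge with the five-membered ring. C9-N7 is drawn triple on the left and double on the right. The product carries no formal charges.

What surrounds the reacting carbons in the product? C4 holds S8, C1, the methyl group and the methylene carbon, with no hydrogen. C1 holds C9, C4, the methylene carbon and its hydrogen. C9 holds the benzene ring, C1 and N7.

Each barrier stands above the separated molecules; all barriers rest on electronic energies from B3LYP-D3(BJ)/def2-SVP; the structures are the gas-phase ones throughout, and a solvent model is laid on them in single-point calculations. In the gas phase this step's barrier is 2.0 kcal/mol; in a conductor-like polarizable continuum model of acetonitrile it is 4.5 kcal/mol: the change of medium shifts the barrier by +2.5 kcal/mol. Looking at all 570 counted steps of this class, this change of medium moves the barrier by +2.6 kcal/mol in the median; +1.7 kcal/mol to +4.4 kcal/mol covers eight of ten steps; this step belongs to those counted and lies within that span. As for a further step of this class, add 2.6 kcal/mol to its barrier in the gas phase to estimate the one in the conductor-like model of acetonitrile; the margin that goes with the estimate is 1.8 kcal/mol (so far does the span reach from its median); the margin is on the shift alone, not on how true the continuum model is; more than half of the median shift is margin here (1.8 kcal/mol of 2.6 kcal/mol): the direction carries to a further step, the size much less so. This step's barrier by the rule is 2.0 kcal/mol plus 2.6 kcal/mol, which is 4.6 kcal/mol, while the conductor-like model of acetonitrile gives 4.5 kcal/mol; the gap, 0.1 kcal/mol, lies inside the margin; without the 2.6 kcal/mol of the rule the gap is 2.5 kcal/mol.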